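The forecaster thought of one thing on seeing `C[Si](C)(C)C[C:3](/[CH:6]=[CH:8]\[O:4][C:7](C)=O)=[O:5]>>C[Si](C)(C)C/[C:3](=[CH:6]/[CH:8]=[O:4])[O:5][C:7](C)=O`: the acetyl carbon C7 would be handed across from the enol oxygen O4 to the ketone oxygen O5. The step drawn here, read from left to right, is a 1,5-shift of an acyl group between the two oxygens of an enol ester of a 1,3-dicarbonyl compound.

What can be read off the drawing before anything is computed? C7 carries a methyl group and a doubly bonded oxygen. On the left, O4 links C7 to C8, C8 is doubly bonded to C6, C6 is joined to C3, and C3 holds O5 as a carbonyl oxygen along with the trimethylsilylmethyl group. O5-C7 forms and O4-C7 breaks. In the drawn product C3-C6 rises to a double bond, C8-O4 rises to a double bond, O5-C3 drops to a single bond and C6-C8 drops to a single bond.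

The forecaster pictured C7 becoming partly tetrahedral and bound to both oxygens at once. It reasoned that no catalyst would be there to assist that carbon, and it expected the barrier to be set by that cost. The forecaster reasoned that swapping a ketone for an aldehyde should leave the two ends nearly balanced, with the aldehyde side a little uphill because an aldehyde carbonyl would be somewhat less stabilised. It concluded that the transition state should be nearly symmetric and central, and that both partial bonds to C7 should be stretched by a similar amount. It expected O5-C7 to be a shade shorter than O4-C7 because of that slight uphill lean.

Three things have to be established: how long the two bonds to C7 are at the saddle point, where that saddle point lies on the path, and how high the climb to it is. Is there a true saddle point to measure? The optimised structure carries a single imaginary frequency of 393i cm-1.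

What does the forming bond measure there? The computed path ends with O5-C7 measuring 1.38 Å at the product end of the path, and its transition state has O5-C7 measuring 1.71 Å at the transition state. The forecast of 1.92 Å for O5-C7 came out 0.21 Å too long. What of the breaking bond? The path starts from O4-C7 measuring 1.38 Å at the reactant end of the path and reaches O4-C7 measuring 1.72 Å at the transition state. The forecast of 1.98 Å for O4-C7 came out 0.26 Å too long. O5-C7 at the transition state, 1.71 Å, and O4-C7, 1.72 Å, are about the same.

Bond orders are the next thing to ask for, and charges are IAO charges and bond orders are Wiberg bond orders in the IAO basis, at B3LYP-D3(BJ)/def2-SVP. The forming and breaking bonds show an O5-C7 bond order of 0.50 at the transition state and an O4-C7 bond order of 0.49. The carbon chain between the oxygens shows a C3-C6 bond order of 1.30 and a C6-C8 bond order of 1.42. The carbon-oxygen bonds at its ends show a C8-O4 bond order of 1.41 and an O5-C3 bond order of 1.37. How far has each bond come? O5-C7 has made 50% of its change in bond order, and O4-C7 has made 50% of its change in bond order. Where on the path does that place the transition state? The blind forecast that the transition state would be central holds: this is a central transition state. Along the path O5-C7 and O4-C7 change together, and along the path the bonds change in one stage.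

Charge is a separate question. The calculation has O5 with a charge of -0.45 e at the reactant end of the path and O5 with a charge of -0.39 e at the transition state. At the other oxygen it has O4 with a charge of -0.32 e at the reactant end of the path and O4 with a charge of -0.37 e at the transition state. For the acetyl carbon it has C7 with a charge of 0.55 e at the reactant end of the path and C7 with a charge of 0.55 e at the transition state.

That leaves the height of the climb. Energies are given in electronic energy at M06-2X/def2-TZVP//B3LYP-D3(BJ)/def2-SVP in the gas phase, unless something else is named, and a barrier is counted from the minimum at the reactant end of the path. The computed path gives a barrier of 16.5 kcal/mol in electronic energy above the minimum at the reactant end of the path at M06-2X/def2-TZVP//B3LYP-D3(BJ)/def2-SVP in the gas phase. The blind forecast of 27.0 kcal/mol for the barrier in electronic energy above the minimum at the reactant end of the path at M06-2X/def2-TZVP//B3LYP-D3(BJ)/def2-SVP in the gas phase came out 10.5 kcal/mol too high.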